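Methyl member: `[CH:8]#[N+:3][O-:4].C[C:5]1=[CH:1]CCC1=O>>C[C@@:5]12C(=O)CC[C@@H:1]1[CH:8]=[N:3][O:4]2`

Methoxy member: `[CH:8]#[N+:3][O-:4].CO[C:5]1=[CH:1]CCC1=O>>CO[C@@:5]12C(=O)CC[C@@H:1]1[CH:8]=[N:3][O:4]2`

The two reactions drawn here belong to one class: read from left to right, each is a 1,3-dipolar cycloaddition of a nitrile oxide to an alkene.

One change separates the two drawings: the group on C5 is a methyl in the methyl member and a methoxy, attached through its oxygen, in the methoxy member. Nothing else differs. One partner in both is the nitrile oxide `[CH:8]#[N+:3][O-:4]`: C8 carries one hydrogen and is triply bonded to N3, and N3 is bonded to O4, with the plus charge on N3 and the minus charge on O4. The other partner is a cyclopentenone, `C[C:5]1=[CH:1]CCC1=O` in the methyl member and `CO[C:5]1=[CH:1]CCC1=O` in the methoxy member. Its ring double bond is C1-C5; C5 stands next to the carbonyl carbon, and C1 carries a hydrogen and leads into the two ring methylene groups.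

In both members, two bonds form: C8-C1 and O4-C5. C1-C5 drops to a single bond, and C8-N3, drawn triple in the nitrile oxide, is drawn double in the product. The varied group stands directly on C5, an atom that takes one of the new bonds. The products, `C[C@:5]12[O:4][N:3]=[CH:8][C@H:1]1CCC2=O` and `CO[C@:5]12[O:4][N:3]=[CH:8][C@H:1]1CCC2=O`, are bicyclic: a new five-membered ring of C5, C1, C8, N3 and O4 is fused to the cyclopentanone along C1-C5.

Every barrier below is an electronic energy in the gas phase; each structure is the one optimised at B3LYP-D3(BJ)/def2-SVP, whatever the level of its energy; both members' barriers are counted from the separated molecules; a gap is called only where it is larger than 1.0 kcal/mol.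

The methyl member comes to a barrier of 10.1 kcal/mol at B3LYP-D3(BJ)/def2-SVP, the methoxy member to one of 6.1 kcal/mol; the gap is 4.0 kcal/mol, and the lower barrier is the methoxy member's.

At ωB97M-V/def2-TZVP one finds a barrier of 15.6 kcal/mol for the methyl member and of 13.3 kcal/mol for the methoxy member: the methoxy member has the lower one, by 2.3 kcal/mol.

Between B3LYP-D3(BJ)/def2-SVP and ωB97M-V/def2-TZVP the two barriers move by +5.5 kcal/mol (the methyl member) and +7.2 kcal/mol (the methoxy member); the gap, the methoxy member's barrier less the methyl member's, goes from -4.0 kcal/mol to -2.3 kcal/mol: a move of 1.7 kcal/mol.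

For the 781 pairs counted in this class, which 884 reactions make up, 4.8 kcal/mol is the median size of a barrier's move and 0.3 kcal/mol that of a gap's; eight of ten gaps move by 0.6 kcal/mol or less; counted over the 445 pairs whose gap is called at B3LYP-D3(BJ)/def2-SVP: the same order at ωB97M-V/def2-TZVP in 409, the other order in none, too close to call in 36; this pair is among those counted.

When a further pair of the class is taken up, what the gap is at B3LYP-D3(BJ)/def2-SVP serves as the estimate at ωB97M-V/def2-TZVP, and 0.6 kcal/mol is what eight of ten keep within; a barrier by itself moves by 4.8 kcal/mol in the median, at least twice as far as a gap (0.3 kcal/mol); the 0.6 kcal/mol comes from the spread of the gaps' moves and holds nothing of the error of either level.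

This pair's gap moves by 1.7 kcal/mol, beyond the 0.6 kcal/mol that eight of ten keep; the order of the two holds, with the methoxy member the lower at B3LYP-D3(BJ)/def2-SVP as at ωB97M-V/def2-TZVP.

How often such an estimate holds was counted on some computed cases of the class; for further cases it may hold less often.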